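`CC(C)(C)[S@@:7](=O)[O:5][CH2:1][C:2]([N+](=O)[O-])=[CH2:6]`

Ring to keep in view: S7, O5, C1, C2 and C6, five atoms at the transition state. The step as drawn: `CC(C)(C)[S@@:7](=O)[O:5][CH2:1][C:2]([N+](=O)[O-])=[CH2:6]>>CC(C)(C)[S:7](=O)([CH2:6][C:2]([N+](=O)[O-])=[CH2:1])=[O:5]`. The step drawn here, read from left to right, is a [2,3] rearrangement of an allyl sulfinate to an allyl sulfone.

Reading the left side: S7 carries the tert-butyl group, a doubly bonded oxygen and O5. O5 is joined to C1, C1 to C2, and C2 carries the nitro group and a double bond to the methylene end, C6. On the right, S7 is joined to C6, and C6 to C2. So C6-S7 forms and C1-O5 breaks. Alongside that, C2-C1 rises to a double bond, C6-C2 drops to a single bond, and O5-S7 rises to a double bond. The nitro group stands on C2, the ring atom between C1 and C6. C1 and C6 are both methylene carbons.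

Open questions for later me: how long are C6-S7 and C1-O5 at the saddle point, and how far has each come there? What happens to the charges on S7 and O5? Where between reactant and product does the saddle point lie? How high is it, and where does the step end?

Lengths need a reference pair: C1-O5 at 1.43 Å at the reactant end of the path and C6-S7 at 1.85 Å at the product end of the path. The optimised saddle structure shows 2.22 Å for C6-S7 and 1.81 Å for C1-O5 at the transition state.

Now for how far the bonds have come. For these notes, by bond order is meant the Wiberg bond order in the IAO basis, by charge the IAO charge. In the calculation, C6-S7 has made 58% of its change in bond order at the transition state, and C1-O5 has made 44% of its change in bond order. The ring bonds drawn as changing between single and double carry a C2-C1 bond order of 1.28, a C6-C2 bond order of 1.32 and an O5-S7 bond order of 0.95.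

On to the charges at S7 and O5. The path opens with S7 with a charge of 1.18 e at the reactant end of the path and O5 with a charge of -0.56 e. Set beside those are S7 with a charge of 1.49 e at the transition state and O5 with a charge of -0.69 e.

Next, the position on the path. On average the two forming and breaking bonds stand at 51% of their change in bond order. Placing the saddle point, the transition state is central, and the path runs in one stage.

Now the height of the climb. Unless something else is named, barriers are counted from the reactant at its lowest located minimum and given in enthalpy, in the gas phase, at B3LYP-D3(BJ)/def2-SVP. The calculation gives a 27.2 kcal/mol barrier above the reactant at its lowest located minimum, in enthalpy at B3LYP-D3(BJ)/def2-SVP in the gas phase.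

For the end of the step, the computed figure is a reaction energy that comes to 2.2 kcal/mol between the reactant and the product, each at its lowest located minimum, in enthalpy at B3LYP-D3(BJ)/def2-SVP in the gas phase. A basis as small as def2-SVP describes oxidised sulfur poorly. For steps of this kind the more reliable ωB97M-V/def2-TZVP puts the reaction energy about 14 kcal/mol lower than B3LYP-D3(BJ)/def2-SVP does, which would make it about -12 kcal/mol in enthalpy for this step. In enthalpy the step is therefore downhill, not uphill.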